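Bonds to make in `C/[N:9]=[N+:7](\C)[N-:4]C(=O)C(F)(F)F.N#CC[CH:5]=[CH2:6]>>C[N:9]1[N:7](C)[N:4](C(=O)C(F)(F)F)[C@H:5](CC#N)[CH2:6]1`: N9-C6 and N4-C5. As drawn, from left to right, this step is a 1,3-dipolar cycloaddition of an azimine to an alkene. On the other side of the ledger, N9-N7 drops to a single bond and C6-C5 drops to a single bond, and no bond breaks outright.

Note to self on the azimine: it is an open chain of three nitrogens, N9, N7 and N4. N9 carries a methyl group and is double-bonded to N7. N7 carries the second methyl group and the formal positive charge. N4 carries the formal negative charge and a trifluoroacetyl group, attached through its carbonyl carbon, with all three fluorines on the carbon next to that carbonyl. The two formal charges cancel, so the molecule is neutral overall.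

The alkene is a small nitrile. C6 is a bare methylene end with two hydrogens. C5 carries one hydrogen and a cyanomethyl group, which is a methylene carbon bearing the cyano group. Neither the cyano group nor the trifluoroacetyl group has a bond on the list of changes.

Now the pairing as drawn: the methylated end N9 goes to the methylene end C6, and the acylated end N4 goes to the substituted carbon C5. The middle atom N7 stays bonded to its two nitrogens and its methyl group.

New in the product is a five-membered ring of three nitrogens and two carbons, with single bonds throughout and no formal charges left. C5 is now a stereocentre, bearing the cyanomethyl group, one hydrogen and the new bond to N4. The transition state of this step has the exo shape.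

Both barriers are electronic energies in the gas phase, counted from the separated molecules, on geometries from B3LYP-D3(BJ)/def2-SVP. 13.2 kcal/mol at M06-2X/def2-TZVP, 12.7 kcal/mol at ωB97M-V/def2-TZVP: this step's barrier moves by -0.5 kcal/mol between the two. Of its class 154 steps are computed alike: for them that move has a median of -0.6 kcal/mol, and eight of ten lie between -1.4 kcal/mol and +0.2 kcal/mol: this step lies inside that span. What to allow for on a next step of this class computed alike: 0.8 kcal/mol around the barrier at M06-2X/def2-TZVP with the class's median added, as in eight of ten or more of these steps. For this step too the sum came within the allowance: 12.6 kcal/mol, 0.1 kcal/mol from its barrier at ωB97M-V/def2-TZVP.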